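How high is the barrier in each of the three molecules drawn here? The drawing supplies the starting point, through the rings on either side of the moving bond and the groups that stand beside it. Each shows the passage of two linked aromatic rings through a common plane. All three hold a benzene ring on one side of that bond, and the partner ring changes from case to case. The source of the energies and structures is a neural network potential, OrbMol v2.

The first structure is `c1(OC)c(OC)cc(Nc2o[c:5]3c(n2)cc[cH:4][c:3]3-[c:7]2[c:8](ccc[cH:2]2)[O:1]C)cc1OC`, molecule A. Its bond C7-C3 joins the benzene ring to the six-membered ring of a fused pair, whose five-membered member holds one oxygen and one nitrogen. An amine bridge on the five-membered ring leads to another benzene ring, which carries three methoxy groups. Around C7-C3 of molecule A, C5 belongs to a fused ring, C4 bears a hydrogen, C8 bears a methoxy group and C2 bears a hydrogen. At the saddle point C8 of molecule A faces C4 and C2 faces C5. The twist about C7-C3 of molecule A reads 0° at the saddle point, against about 50° at the start and about 50° at the end. At the transition state, where C8 of molecule A meets C4, O1···H4 is down to 2.01 Å.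

The second structure is `c1(c[cH:14][c:16]([c:10](OC)c1)-[c:15]1[c:11](=O)oc2ccc(C)cc2[c:13]1[OH:12])OC`, molecule B. Here C15-C16 joins the benzene ring to a six-membered ring that holds one ring oxygen and shares an edge with a further benzene ring, and that further ring carries a methyl group. The benzene ring of C16 also has a methoxy group on the atom opposite C16. Of the four atoms beside the axis of molecule B, C13 bears a hydroxy group, C11 bears a carbonyl oxygen, C10 bears a methoxy group and C14 bears a hydrogen. Going through the plane brings C13 of molecule B past C14 and C11 past C10. The angle between the two ring planes of molecule B moves from about 65° through 13° at the saddle point to about 65°. Where C13 of molecule B passes C14, the nearest approach is O12···H14 at 2.06 Å.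

The third structure is `[nH]1/c(=N/[H])[c:21]([c:18](-[c:24]2[cH:19]ccc[c:23]2[O:22]C)[cH:17]c1-c1ccsc1)C#N`, molecule C. The bond C24-C18 joins the benzene ring to a six-membered ring with one nitrogen in it, and that nitrogen bears a hydrogen. The ring atom bonded to C17 carries a five-membered ring containing sulfur, and the carbon bonded to C21 carries an imine group pointing outward. Next to the axis of molecule C, C23 bears a methoxy group, C19 bears a hydrogen, C21 bears a cyano group and C17 bears a hydrogen. Going through the plane brings C23 of molecule C past C17 and C19 past C21. At the saddle point the twist of one ring against the other of molecule C comes to 0°; it is about 60° at the start and about 60° at the end. Where C23 of molecule C passes C17, the nearest approach is O22···H17 at 1.93 Å.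

How do the barriers rank? The scale is gas-phase electronic energy, from the starting minimum. The calculation places a saddle point 5.2 kcal/mol above the start for molecule A and a saddle point 10.7 kcal/mol above the start for molecule C. It gives a barrier of 19.9 kcal/mol for molecule B. Each barrier comes from one starting conformer only. End minus start of molecule A is 0.0 kcal/mol, too little to call one the lower. The end of molecule B lies at 0.0 kcal/mol against the start, which counts as level. The potential aims to copy ωB97M-V in def2-TZVPD. The end minus the start of molecule C is 0.1 kcal/mol, too little to call one the lower. Each molecule has one located transition state here, and more may exist. Set side by side, the three barriers give one order. Ranked by rising barrier: molecule A, molecule C, molecule B. Each of the three axes sits in its own ring framework, with its own set of neighbours. These are different molecules, so a gap in barrier need not come from the axis alone.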